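I list the bonds that change in `COc1ccc(-c2cccc[n:9]2)cc1.[CH2:6]1[O:1][O:2]1>>COc1ccc(-c2cccc[n+:9]2[O-:1])cc1.[CH2:6]=[O:2]`. N9-O1 forms. O1-O2 breaks. O1-C6 breaks. O2-C6 rises to a double bond. That settles the bookkeeping, and I move on to the atoms.

C6, O1 and O2 make up a ring of three atoms in `[CH2:6]1[O:1][O:2]1`. The reaction opens that ring. O1 ends up on N9, so N9 carries a positive formal charge and O1 a negative one in `COc1ccc(-c2cccc[n+:9]2[O-:1])cc1`. C6 and O2 remain as the second product, `C=O`. The pyridine ring of `COc1ccc(-c2cccc[n:9]2)cc1` has a methoxyphenyl group on the carbon next to N9.

As drawn, from left to right, this step is an oxidation of a pyridine at nitrogen to its N-oxide by a dioxirane.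

Now I need energies, and each energy belongs to a level. I fix the structures. The saddle point and the minima on both sides were optimised at B3LYP-D3(BJ)/def2-SVP. Every other level here is a single point on those geometries. So I have three questions. How high is the barrier at the geometry's own level? What is the energy of the whole step there? What do the other levels give, and how far do their barriers stand from that one?

Unless the sentence names something else, read every energy as electronic energy at B3LYP-D3(BJ)/def2-SVP in the gas phase and every barrier as measured from the separated molecules. For the climb to the saddle point, the calculation finds a barrier of 7.5 kcal/mol at B3LYP-D3(BJ)/def2-SVP in the gas phase, in electronic energy, above the separated molecules. For the whole step, I note a reaction energy of -32.4 kcal/mol at B3LYP-D3(BJ)/def2-SVP in the gas phase, in electronic energy, between the separate, relaxed molecules of the two sides. I keep this pair as my starting point.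

I take the next functional and basis set now, with the structures unchanged. The single point on the saddle point gives a barrier of 12.9 kcal/mol at PBE0-D3(BJ)/def2-TZVP//B3LYP-D3(BJ)/def2-SVP in the gas phase, in electronic energy, above the separated molecules. The whole step comes to a reaction energy of -28.4 kcal/mol at PBE0-D3(BJ)/def2-TZVP//B3LYP-D3(BJ)/def2-SVP in the gas phase, in electronic energy, between the separate, relaxed molecules of the two sides. How far is this barrier from my starting point? From B3LYP-D3(BJ)/def2-SVP to PBE0-D3(BJ)/def2-TZVP//B3LYP-D3(BJ)/def2-SVP the barrier, counted from the separated molecules, rises by 5.4 kcal/mol; both barriers are in electronic energy in the gas phase.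

One more name remains, again with a functional and a basis set of its own. On the same saddle point I get a barrier of 13.9 kcal/mol at ωB97X-D/6-311+G(d,p)//B3LYP-D3(BJ)/def2-SVP in the gas phase, in electronic energy, above the separated molecules. For the whole step I write down a reaction energy of -30.2 kcal/mol at ωB97X-D/6-311+G(d,p)//B3LYP-D3(BJ)/def2-SVP in the gas phase, in electronic energy, between the separate, relaxed molecules of the two sides. And the distance from my starting point? From B3LYP-D3(BJ)/def2-SVP to ωB97X-D/6-311+G(d,p)//B3LYP-D3(BJ)/def2-SVP the barrier, counted from the separated molecules, rises by 6.4 kcal/mol; both barriers are in electronic energy in the gas phase.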